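In the alkyne `C1COC([C:2]#[CH:6])O1`, the triple bond joins C2 and C6. C6 carries a hydrogen atom, and C2 carries a ring carbon that stands between two oxygen atoms. That ring has five atoms, and its other two carbons form the bridge between the oxygens. The other partner, `[CH:9]#[N+:1][CH2-:8]`, is a chain of three heavy atoms: C9 carries a hydrogen atom and is joined to N1 by a triple bond, N1 bears a formal positive charge, and C8 is a methylene end with a formal negative charge. None of the atoms of the oxygen-bearing ring takes part in the bonds drawn as changing.

The reaction as drawn is `[CH:9]#[N+:1][CH2-:8].C1COC([C:2]#[CH:6])O1>>C1COC([C:2]2=[CH:6][CH:9]=[N:1][CH2:8]2)O1`. As drawn, from left to right, this step is a 1,3-dipolar cycloaddition of a nitrile ylide to an alkyne. Two bonds form, C9-C6 and C8-C2. The new ring contains C2, C6, C9, N1 and C8, with C6-C2 drawn as a double bond and C9 joined to N1 by a double bond, while the oxygen-bearing ring stays on C2.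

The drawing leaves open where the transition state lies on the path, how high it stands, and how C9-C6 and C8-C2 share the change. The level is B3LYP-D3(BJ)/def2-SVP in the gas phase and the energies are given in electronic energy, unless something else is named; a barrier is counted from the complex of the two partners. In what comes below, by bond order is meant the Wiberg bond order in the IAO basis.

Where does the transition state lie? The transition state comes at 27% of the stretch of the path in which the bonds change. How high does the path go? The calculation gives a 9.7 kcal/mol barrier in electronic energy above the complex of the two partners at B3LYP-D3(BJ)/def2-SVP in the gas phase and a 10.4 kcal/mol barrier in electronic energy above the complex of the two partners at ωB97M-V/def2-TZVP//B3LYP-D3(BJ)/def2-SVP in the gas phase.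

The atoms to look at next are C9 and C6, and C8 and C2. At 26% of the stretch of the path in which the bonds change the electronic energy at B3LYP-D3(BJ)/def2-SVP in the gas phase is 9.7 kcal/mol above the complex of the two partners, with C9-C6 at 2.46 Å (bond order 0.21), C8-C2 at 2.47 Å (0.19).

Which of C9-C6 and C8-C2 has come further at the transition state? C9-C6 and C8-C2 are about equally far along at the transition state. How far have the two forming bonds come there? The two forming bonds have made 20% of their change in bond order at the transition state, on average: by that measure (under 40% early, over 60% late) it is early; where it lies on the way, in per cent of the stretch, is another measure.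

Do C9-C6 and C8-C2 change together or one after the other? Along the path C8-C2 and C9-C6 change together. C9-C6 is half changed at 51% of the stretch of the path in which the bonds change, and C8-C2 is half changed at 50% of that stretch.

The pair C9-C6 and C8-C2 is the one to read at the next point. At 49% of the stretch of the path in which the bonds change the electronic energy at B3LYP-D3(BJ)/def2-SVP in the gas phase is 0.7 kcal/mol above the complex of the two partners, with C9-C6 at 2.19 Å (bond order 0.53), C8-C2 at 2.20 Å (0.50).

At 49% of that stretch the path is not yet at its end: the energy there lies 91.1 kcal/mol above the minimum at the product end of the path. The calculation finds a reaction energy of -90.4 kcal/mol in electronic energy between the minima at the two ends of the path at B3LYP-D3(BJ)/def2-SVP in the gas phase.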